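Question: how does the methoxy group of `[H]/N=[C:4](\[N:2]=[C:5]=C)[O:9]C` travel along the reaction path to give `C=[C:5]([N:2]=[C:4]=N)[O:9]C`, and how high is the climb?

Start with the groups around the reacting atoms as drawn. C4 carries three neighbours: an imine nitrogen bearing a hydrogen, the bridging nitrogen N2, and the methoxy oxygen O9. N2 is joined on its other side to C5, and C5 in turn is doubly bonded to a terminal methylene carbon. O9 bears a methyl group throughout. In the product O9 sits on C5, and C4 stands between two nitrogens with a double bond drawn to each. So the bond O9-C5 forms and the bond C4-O9 breaks. In the drawing N2-C5 drops to a single bond, and C4-N2 rises to a double bond. The reacting atoms C4, N2, C5 and O9 make up a ring of four atoms at the transition state.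

What would one expect from the structures alone? The forecaster reasoned that an oxygen lone pair would attack C5 while the lone pair on N2 would feed into C4 as the methoxy group leaves. It argued that a shift driven by lone pairs should cost less than an ordinary shift of an alkyl group through such a ring, and it expected the barrier to come out accordingly. The forecaster judged C5 to be strongly electrophilic and O9 a good nucleophile, so it expected O9-C5 to change before C4-O9. The forecaster thought that the need to bring O9 within bonding distance of C5 would keep the transition state central. It expected a single smooth stage.

Now follow the path from the reactant end. On conventions, what follows is electronic energy at B3LYP-D3(BJ)/def2-SVP in the gas phase wherever nothing else is named, with each barrier counted from the minimum at the reactant end of the path, and bond orders are Wiberg bond orders in the IAO basis. The thing to look at in the opening part of the stretch is where O9 stands between its two carbons: at 25% of the stretch of the path in which the bonds change the electronic energy at B3LYP-D3(BJ)/def2-SVP in the gas phase is 36.8 kcal/mol above the minimum at the reactant end of the path, with O9-C5 at 1.96 Å (bond order 0.24), C4-O9 at 1.43 Å (0.88). Where does the top of the profile lie? In the calculation the transition state comes at 42% of the stretch of the path in which the bonds change. The height of that top is a barrier of 41.3 kcal/mol in electronic energy above the minimum at the reactant end of the path at B3LYP-D3(BJ)/def2-SVP in the gas phase. A single-point energy on the same geometries yields a barrier of 40.8 kcal/mol in electronic energy above the minimum at the reactant end of the path at ωB97M-V/def2-TZVP//B3LYP-D3(BJ)/def2-SVP in the gas phase. On the height, the blind forecast of 28.0 kcal/mol for the barrier in electronic energy above the minimum at the reactant end of the path at B3LYP-D3(BJ)/def2-SVP in the gas phase lies 13.3 kcal/mol under the calculated value. As for the location of the saddle point, the blind forecast that the transition state would be central holds: judged by how far the bond changes have come, the transition state is central.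

Beyond the top, the same two distances from O9 are again what to look at, now on the product side: at 75% of the stretch of the path in which the bonds change the electronic energy at B3LYP-D3(BJ)/def2-SVP in the gas phase is 34.0 kcal/mol above the minimum at the reactant end of the path, with O9-C5 at 1.46 Å (bond order 0.87), C4-O9 at 1.81 Å (0.34). How are the two changes at oxygen placed within the stretch? For the new bond, O9-C5 reaches half of its change at 42% of the stretch of the path in which the bonds change, and for the old one, C4-O9 reaches half of its change at 62% of that stretch. Turning to the sequence: the blind forecast that O9-C5 would change before C4-O9 along the path has the numbers leaning for it: they put O9-C5 ahead, though not by enough on every measure for a firm call. The forecast that the path would run in one stage holds: along the path the bonds change in one stage.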